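Which bonds change in `C/[CH:3]=[C:5](\O)[CH:6]=[C:1]=N>>[H]/N=[C:1]1/[CH:6]=[C:5](O)[CH:3]1C`, and what barrier does the calculation give for this step?

C3-C1 has to form, C5-C3 drops to a single bond, C6-C1 drops to a single bond, and C5-C6 rises to a double bond. A carbon-carbon bond forms, a carbon-carbon single bond becomes a double bond and two carbon-carbon double bonds become single bonds: this pattern the step shares with the other members of its class, steps that start from one molecule, all from a public data set, all recomputed alike. For the class it counts which bonds change and which of them share an atom, nothing else in the molecule; no member has more than 10 non-hydrogen atoms.

The reactant is an open chain of five carbons. A methyl group stands on C3, which also bears one hydrogen and is double-bonded to C5. C5 carries the hydroxyl group and a single bond to C6. C6 bears one hydrogen and is double-bonded to C1. C1 is the cumulated centre of the chain: its other double bond goes to a nitrogen bearing one hydrogen. C3 and C1 are the ends of the four-carbon stretch that closes. What is new in the product is a four-membered carbon ring, closed through C3-C1: C3 is now a saturated ring carbon bearing the methyl group and one hydrogen, the hydroxyl group sits on the ring double bond at C5, and C1 carries the imine nitrogen outside the ring.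

Geometries from B3LYP-D3(BJ)/def2-SVP; on them electronic energies in the gas phase, barriers from the minimum at the reactant end of the path. +1.5 kcal/mol: by so much this step's barrier moves from B3LYP-D3(BJ)/def2-SVP, 25.3 kcal/mol, to ωB97M-V/def2-TZVP, 26.8 kcal/mol. Among the 388 steps of its class computed alike the median move is +1.2 kcal/mol; between -0.1 kcal/mol and +2.5 kcal/mol lie eight of ten: this step lies inside that span. Here the allowance outweighs the class's median move, +1.2 kcal/mol; take the barrier at B3LYP-D3(BJ)/def2-SVP of a next step computed alike and add the median of its class; the barrier at ωB97M-V/def2-TZVP should lie within 1.3 kcal/mol of that: of the steps counted, eight of ten or more bear that out. Left as it stands, this step's 25.3 kcal/mol at B3LYP-D3(BJ)/def2-SVP lies 1.5 kcal/mol from its barrier at ωB97M-V/def2-TZVP; once the median is added the distance is 0.3 kcal/mol (the sum: 26.5 kcal/mol): within the allowance. This step is one of the 388 steps counted.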